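A: In `CC[C:7](/[CH:8]=[N:3]/C1CC1)=[N+:2]=[N-:9]>>CC[c:7]1[cH:8][n:3](C2CC2)[n:9][n:2]1` one bond has to be made, N3-N9, and none is drawn as broken outright.

B: And the bonds around it?

A: C8-C7 gains double-bond character, and N3-C8 and C7-N2 each drop to a single bond.

B: Read me the left side atom by atom.

A: C7 carries the ethyl group and is double bonded to N2, which bears the positive formal charge. N2 is double bonded to N9, which bears the negative one. C7 is also joined to C8, and C8 is double bonded to N3, which carries the cyclopropyl group.

B: So joining N9 to N3 closes a ring. How many atoms does the drawn product have in it?

A: Five: C7, C8, N3, N9 and N2. The three-membered ring on N3 and the ethyl group on C7 are carried through unchanged.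

A: The step drawn here, read from left to right, is a ring closure of an alpha-diazoimine to a 1,2,3-triazole.

B: Where was the saddle point of this closure found?

A: The saddle point and the minima on both sides were optimised at B3LYP-D3(BJ)/def2-SVP, and each other level we discuss is a single point on those geometries. The level is B3LYP-D3(BJ)/def2-SVP in the gas phase, the energies are given in electronic energy and a barrier is counted from the reactant at its lowest located minimum, unless something else is named.

B: Then the open questions are plain. What does each other level do to the barrier, and by how much? What barrier does each level give? And what becomes of the reaction energy?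

A: Let us take the shifts one level at a time.

B: Start with B3LYP/6-31G(d).

A: Going from B3LYP-D3(BJ)/def2-SVP to B3LYP/6-31G(d)//B3LYP-D3(BJ)/def2-SVP, in electronic energy in the gas phase, moves the barrier, counted from the reactant at its lowest located minimum, by 0.2 kcal/mol: the two values count as about the same.

B: Next, PBE0-D3(BJ)/def2-TZVP.

A: Going from B3LYP-D3(BJ)/def2-SVP to PBE0-D3(BJ)/def2-TZVP//B3LYP-D3(BJ)/def2-SVP, in electronic energy in the gas phase, moves the barrier, counted from the reactant at its lowest located minimum, by 0.6 kcal/mol: the two values count as about the same.

B: And ωB97M-V/def2-TZVP?

A: Going from B3LYP-D3(BJ)/def2-SVP to ωB97M-V/def2-TZVP//B3LYP-D3(BJ)/def2-SVP, in electronic energy in the gas phase, moves the barrier, counted from the reactant at its lowest located minimum, by 0.8 kcal/mol: the two values count as about the same.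

B: With those shifts in hand, how high is the barrier itself, level by level?

A: The barrier in electronic energy above the reactant at its lowest located minimum in the gas phase, always with the saddle point and the minima on both sides as optimised at B3LYP-D3(BJ)/def2-SVP, comes to 10.4 kcal/mol at B3LYP-D3(BJ)/def2-SVP, 10.2 kcal/mol at B3LYP/6-31G(d), 11.0 kcal/mol at PBE0-D3(BJ)/def2-TZVP and 11.2 kcal/mol at ωB97M-V/def2-TZVP.

B: Now the reaction energy, from the open chain to the closed ring. What does the calculation have at the level of the optimisation?

A: The closure comes with a -19.1 kcal/mol reaction energy between the reactant and the product, each at its lowest located minimum, in electronic energy at B3LYP-D3(BJ)/def2-SVP in the gas phase.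

B: And the three single-point levels, in the order we used for the shifts?

A: The list opens with a -19.0 kcal/mol reaction energy between the reactant and the product, each at its lowest located minimum, in electronic energy at B3LYP/6-31G(d)//B3LYP-D3(BJ)/def2-SVP in the gas phase. Next comes a -24.2 kcal/mol reaction energy between the reactant and the product, each at its lowest located minimum, in electronic energy at PBE0-D3(BJ)/def2-TZVP//B3LYP-D3(BJ)/def2-SVP in the gas phase. The last entry is a -25.2 kcal/mol reaction energy between the reactant and the product, each at its lowest located minimum, in electronic energy at ωB97M-V/def2-TZVP//B3LYP-D3(BJ)/def2-SVP in the gas phase.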